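Bonds to account for in `[N-:1]=[N+:7]=[O:9].CC(=O)[C:2]1=[CH:3]C(=O)C=CC1=O>>CC(=O)[C@@:2]12C(=O)C=CC(=O)[C@@H:3]1[O:9][N:7]=[N:1]2`: O9-C3 and N1-C2 are the two that form. As drawn, from left to right, this step is a 1,3-dipolar cycloaddition of nitrous oxide to an alkene.

Start with the small molecule, `[N-:1]=[N+:7]=[O:9]`. It is a chain of three atoms, N1, N7 and O9, joined by two double bonds as drawn. N1 at one end carries the formal negative charge, N7 in the middle carries the formal positive charge, and O9 at the other end is uncharged.

The other molecule, `CC(=O)[C:2]1=[CH:3]C(=O)C=CC1=O`, is a benzoquinone with an acetyl group: a six-membered ring with two ring ketone groups across from each other and two carbon-carbon double bonds. One of those double bonds joins C2 and C3. The other joins two unlabelled ring carbons, each with its hydrogen, and it takes no part in the step as drawn.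

Now the two reacting carbons, since they are not alike. C2 carries the acetyl group and has no hydrogen, and its ring neighbour on the far side is a ketone carbon. C3 carries a hydrogen, and its ring neighbour on the far side is the other ketone carbon. So C2 has two carbonyl groups attached, and C3 has one.

The ends of the chain add across that ring double bond, with a definite orientation: O9 goes to C3, the carbon with the hydrogen, and N1 goes to C2, the carbon with the acetyl group. C3-C2 drops to a single bond. O9-N7 drops to a single bond. N1-N7 is drawn double on both sides of the arrow. No bond breaks outright.

Reading the product, `CC(=O)[C@:2]12[N:1]=[N:7][O:9][C@H:3]1C(=O)C=CC2=O`: C2 now holds N1, C3, the acetyl carbon and a ketone carbon. C3 holds O9, C2, a ketone carbon and its hydrogen. Both are stereocentres as drawn. The atoms C2, N1, N7, O9 and C3 make up a new ring, fused to the six-membered ring through C3-C2. The formal charges of the chain are gone, and all three ketone groups and the other ring double bond remain in place.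

At the saddle point the reacting atoms form a ring of five atoms, and a carbonyl group conjugated with the reacting double bond lies s-cis to that bond.

Energies are electronic, at B3LYP-D3(BJ)/def2-SVP in the gas phase, counted from the complex of the two partners; how far a bond has come means the share made of its change in Wiberg bond order between the path's two ends. The step has a barrier of 29.1 kcal/mol and a reaction energy of +8.3 kcal/mol. At the saddle point O9-C3 measures 1.91 Å (bond order 0.45) and N1-C2 measures 2.02 Å (bond order 0.44). At the saddle point the two forming bonds have come 47% of their way on the mean; its class, 71 steps computed alike, has a median of 42%, with eight of ten from 39% to 46%: this step lies at the upper edge of that span. Cut in two at their median reaction energy, +0.9 kcal/mol, these steps part so: the half with the lower reaction energies has its saddle points at a median of 40%, the other half at 44%: in this class the bonds have come less far at the saddle points of the steps with the lower reaction energies; this step is of the half with the higher reaction energies. Beside two other classes computed alike, from the most downhill on, each with its median reaction energy and the median of how far the bonds have come at its saddle points: 120 steps of the kind a 1,3-dipolar cycloaddition of an azomethine imine to an alkene: -37.5 kcal/mol, 31%; 68 steps of the kind a [2+2] cycloaddition of two ketenes to a cyclobutane-1,3-dione: -27.8 kcal/mol, 39%; this step's own class, 71 steps: +0.9 kcal/mol, 42%. For steps of this kind the more reliable ωB97M-V/def2-TZVP puts the reaction energy about 6 kcal/mol lower than B3LYP-D3(BJ)/def2-SVP does, which would make it about +2 kcal/mol for this step. At ωB97M-V/def2-TZVP the median reaction energy for this step's class would be about -5 kcal/mol in place of +0.9 kcal/mol, so over half of the steps counted for it are downhill, not uphill.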